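`C[C:1](c1ccccc1)=[N+:4]=[N-:6].N#C[C:7]#[CH:8]`

The diazo carbon C1 carries a methyl group and a phenyl ring, the alkyne carbon C7 carries a cyano group, and its neighbour C8 carries a single hydrogen, in the reaction `C[C:1](c1ccccc1)=[N+:4]=[N-:6].N#C[C:7]#[CH:8]>>C[C@@:1]1(c2ccccc2)[N:4]=[N:6][C:7](C#N)=[CH:8]1`. The two nitrogens form a chain off C1: N4 is bonded to C1 and to N6, and N6 is the end of the chain. As drawn, N4 has a formal positive charge and N6 a formal negative charge, and the alkyne partner has no formal charge. The cyano group on C7 and the phenyl ring on C1 stand outside the set of labelled atoms.

Reading across the arrow, what must happen? Two bonds form. C1-C8 forms between the diazo carbon and the hydrogen-bearing alkyne carbon, and N6-C7 forms between the end nitrogen and the cyano-bearing alkyne carbon. At the saddle point the reacting atoms C1, N4, N6, C7 and C8 form a ring of five atoms.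

The product as drawn has a five-membered ring, in the sequence C1, N4, N6, C7, C8, and neither nitrogen bears a formal charge. The cyano group stands on C7 next to N6, and the hydrogen stands on C8 next to C1. C1 then holds four different groups: methyl, phenyl, N4 and C8. It is a stereocentre, and the product is drawn with one configuration there. The orientation drawn is the one that pairs C1 with C8; a pairing of C1 with C7 lies outside this step. How high is the barrier of this one step?

No structure was relaxed in a solvent: each number there rests on single points at the gas-phase geometries and is set against the gas phase; energies are electronic, at B3LYP-D3(BJ)/def2-SVP, the barrier counted from the complex of the two partners; 0.5 kcal/mol or less counts as about the same. The calculation finds a barrier of 12.1 kcal/mol in the gas phase. For acetonitrile, the conductor-like model lowers the barrier by 2.6 kcal/mol; SMD lowers it by 2.9 kcal/mol. For toluene, the conductor-like model lowers the barrier by 1.3 kcal/mol; SMD lowers it by 1.4 kcal/mol. In the conductor-like model the barrier comes out 1.3 kcal/mol lower in acetonitrile than in toluene. Charges are IAO charges. The labelled atoms are C1, the carbon bearing the methyl and phenyl groups, N4 and N6, the two diazo nitrogens, and C7 and C8, the two alkyne carbons; at them C1-C8 and N6-C7 form, C1-N4 drops to a single bond, C8-C7 drops to a double bond, and N4-N6 is drawn double on both sides of the arrow. The labelled atoms bear about as much charge, whatever its sign, at the transition state as at the reactant end of the path. In every 100 steps computed alike whose labelled atoms bear about as much charge, signs aside, at the transition state, acetonitrile in the conductor-like model lowers the barrier in 48, raises it in 17 and leaves it about the same in 35: this step belongs to the 48 with the lower barrier; in SMD acetonitrile lowers this step's barrier.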